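`COc1cccc([C:6]2=[C:1](C)[CH2:8][S@@:5](=O)[O:7][CH2:9]2)c1>>COc1cccc([C:6]([C:1](C)=[CH2:8])=[CH2:9])c1.O=[S:5]=[O:7]`

`COC(=O)[C:6]1=[C:1](C)[CH2:8][S@@:5](=O)[O:7][CH2:9]1>>COC(=O)[C:6]([C:1](C)=[CH2:8])=[CH2:9].O=[S:5]=[O:7]`

The pair shown is made of two reactions of a single class: each time, from left to right as drawn, a retro-hetero-Diels-Alder loss of sulfur dioxide from a sultine to a diene.

The two reactions differ in one group, the one on C6: a 3-methoxyphenyl group in the 3-methoxyphenyl member, a methoxycarbonyl group in the methoxycarbonyl member. On the left-hand side each member is a single molecule, a six-membered sultine ring that runs C6, C1, C8, S5, O7, C9 and back to C6. A double bond joins C1 and C6 in this ring, and S5 bears an exocyclic oxygen beside ring atom O7. On the right-hand side each member has two molecules: a diene with the carbon chain C8, C1, C6, C9, and sulfur dioxide, which holds S5 and O7. Two bonds break: C8-S5 and C9-O7. C8-C1 rises to a double bond, and so does C6-C9. O7-S5 also rises to a double bond. C1-C6 drops to a single bond. In both members and on both sides the changed group stands directly on C6, an atom whose bonds change and the neighbour of C1 and C9. On the left-hand side C8 and O7 each stand two bonds from C6, and S5 three. On the right-hand side C6 is an inner carbon of the diene.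

A difference of 1.0 kcal/mol or less is too close to call; above that, the lower reaction energy is the more negative or less positive one; the structures of reactants and products were optimised once, at B3LYP-D3(BJ)/def2-SVP, and both levels use them; one definition serves both members: right-hand side less left-hand side, taken between the separate, relaxed molecules of the two sides; gas phase and electronic energy are common to the four reaction energies.

The 3-methoxyphenyl member's reaction energy at M06-2X/def2-TZVP amounts to 12.7 kcal/mol, the methoxycarbonyl member's to 11.5 kcal/mol: the methoxycarbonyl member is lower in reaction energy by 1.2 kcal/mol.

At ωB97M-V/def2-TZVP the 3-methoxyphenyl member shows a reaction energy of 10.8 kcal/mol, the methoxycarbonyl member one of 9.9 kcal/mol, 0.9 kcal/mol from each other: no lower member is named.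

The difference, the methoxycarbonyl member's reaction energy less the 3-methoxyphenyl member's, is what a formal exchange would cost or give: the methoxycarbonyl member's reaction forwards together with the 3-methoxyphenyl member's backwards.

Between M06-2X/def2-TZVP and ωB97M-V/def2-TZVP the shifts in reaction energy are -1.9 kcal/mol for the 3-methoxyphenyl member, -1.6 kcal/mol for the methoxycarbonyl member; the difference reads -1.2 kcal/mol at M06-2X/def2-TZVP and -0.9 kcal/mol at ωB97M-V/def2-TZVP and so changes by 0.3 kcal/mol.

From 266 reactions of this class 306 pairs were formed and counted: by size, reaction energies shift by 1.9 kcal/mol in the median and differences change by 0.2 kcal/mol; eight in ten differences change by no more than 0.7 kcal/mol; a lower member is named at M06-2X/def2-TZVP in 133 pairs; at ωB97M-V/def2-TZVP that member stays lower in 118, gives way in none, and the call is too close in 15; this pair was itself counted for the class.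

Given a further pair from this class, the difference at M06-2X/def2-TZVP is kept as the estimate at ωB97M-V/def2-TZVP, with 0.7 kcal/mol either way covering eight cases out of ten; of the 133 ranked pairs the ranking survives in 118; a difference changes by 0.2 kcal/mol in the median, a reaction energy on its own shifts by 1.9 kcal/mol: at least twice as much; what is measured is the change of level, not the error of either level.

This pair: a change of 0.3 kcal/mol in the difference, within the 0.7 kcal/mol that covers eight pairs in ten; at M06-2X/def2-TZVP the lower reaction energy belongs to the methoxycarbonyl member; at ωB97M-V/def2-TZVP the call is too close.

How often such an estimate holds was counted on some computed cases of the class; for further cases it may hold less often.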